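The forecaster could see the two drawn structures, the bonds that change, and nothing that a calculation returns: no energy, no length, no bond order. The reactant is `CC(C)(ON)C(=O)O`, the product `CC(C)(O)C(=O)ON`, and with labels on the reacting atoms the step is `C[C:4](C)([O:1]N)[C:6](=O)[OH:8]>>C[C:4](C)([OH:8])[C:6](=O)[O:1]N`.

What has to happen can be read off the drawing. C4 carries two methyl groups, the aminooxy oxygen O1 and the carboxyl carbon C6. C6 carries the carbonyl oxygen and the hydroxyl oxygen O8. The bond C4-O1 breaks and the bond C6-O1 forms, so the aminooxy group moves over to the neighbouring carbon. The bond C6-O8 breaks and the bond C4-O8 forms, so the hydroxyl group goes the opposite way. The reacting atoms C4, O1, C6 and O8 form a ring of four atoms at the saddle point.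

How high would the barrier be? The forecaster reasoned that each migrating oxygen would have to bridge both carbons at once across the short edge of the ring. It thought that neither oxygen would get the linear approach that it would want. The forecaster argued that no separation of charge would ease the passage in the gas phase, and that the two methyl groups on C4 would steady a positive centre there only slightly. The forecaster concluded that the climb should exceed what a polar route through intermediates would need.

Where on the path would the saddle point lie, and how long would the new bonds be? The forecaster judged that the two sides should be close in energy, since both would keep a carbonyl group, an oxygen-nitrogen bond and an oxygen-hydrogen bond. From that and from the symmetry of the swap it expected a central transition state. The forecaster pictured the approach of O1 to C6 as an addition of a nucleophile to a carbonyl group, so it expected C6-O1 to be the shorter of the two forming bonds.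

Now to the optimised saddle point, beginning with the bond to the quaternary carbon. The structure has C4-O8 at 2.17 Å at the transition state, against C4-O8 at 1.41 Å at the product end of the path. The blind forecast of 2.05 Å for C4-O8 at the transition state is 0.12 Å shorter than the calculated value and counts as a hit.

The other forming bond ends on the carboxyl carbon. Here the geometry shows C6-O1 at 1.47 Å, and the same bond stands as C6-O1 at 1.34 Å at the product end of the path. On this distance, the blind forecast of 1.95 Å for C6-O1 at the transition state is 0.48 Å longer than the calculated value.

The two breaking bonds complete the ring: C6-O8 at the transition state, 1.49 Å, is shorter than C4-O1, 2.32 Å.

How far has each bond come? For what follows, the charges are IAO charges and the bond orders are of Wiberg's kind, in the IAO basis. Among the bonds to O1, C4-O1 stands at 89% of its change in bond order at the transition state, and C6-O1 stands at 70% of its change in bond order. Among the bonds to O8, C6-O8 stands at 34% of its change in bond order, and C4-O8 stands at 24% of its change in bond order. Over the whole ring, on average the four forming and breaking bonds stand at 54% of their change in bond order. As to the place of the saddle point along the path, the blind forecast that the transition state would be central holds: the transition state is central.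

The remaining question is the height of the climb. A word on conventions: energies are given in electronic energy at B3LYP-D3(BJ)/def2-SVP in the gas phase, unless something else is named, and a barrier is counted from the minimum at the reactant end of the path. The two ends of the path are separated by a reaction energy of -1.9 kcal/mol in electronic energy between the minima at the two ends of the path at B3LYP-D3(BJ)/def2-SVP in the gas phase. Single points on the same geometries yield a barrier in electronic energy above the minimum at the reactant end of the path at M06-2X/def2-TZVP//B3LYP-D3(BJ)/def2-SVP in the gas phase that comes to 73.3 kcal/mol. A further functional returns a barrier in electronic energy above the minimum at the reactant end of the path at ωB97M-V/def2-TZVP//B3LYP-D3(BJ)/def2-SVP in the gas phase that comes to 70.5 kcal/mol. The optimisation itself delivers a barrier in electronic energy above the minimum at the reactant end of the path at B3LYP-D3(BJ)/def2-SVP in the gas phase that comes to 69.6 kcal/mol. The blind forecast of 52.0 kcal/mol for the barrier in electronic energy above the minimum at the reactant end of the path at B3LYP-D3(BJ)/def2-SVP in the gas phase lies 17.6 kcal/mol under the calculated value.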